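`Cl[C:4]1=[CH:6][CH:9]=[CH:3]C1.FC(F)[CH:2]=[O:1]`

What changes in this ring closure when the difluoromethyl group on C2 is replaced by a 1,3-dioxolan-2-yl group?

Let us read the drawing before anything else: `Cl[C:4]1=[CH:6][CH:9]=[CH:3]C1.FC(F)[CH:2]=[O:1]>>FC(F)[C@@H:2]1[C@@:4]2(Cl)C[C@H:3]([CH:9]=[CH:6]2)[O:1]1`. Chlorine sits on C4 of the diene `Cl[C:4]1=[CH:6][CH:9]=[CH:3]C1`, and a methylene carbon links C4 to C3. The aldehyde `[O:1]=[CH:2]C(F)F` carries its difluoromethyl group on C2, the carbonyl carbon, and the aldehyde of the other member, `[O:1]=[CH:2]C1OCCO1`, carries a 1,3-dioxolan-2-yl group on that same atom. The diene is the same in both members. Two bonds form, C4-C2 and C3-O1, and they close a bicyclic ether. C2-O1 drops to a single bond, C4-C6 and C9-C3 drop to single bonds, and C6-C9 rises to a double bond. The changed group stands directly on an atom that gains a bond.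

From these structures the forecaster reasoned that whatever sits on C2 would decide the barrier. The forecaster thought the two fluorines would pull density out of the carbon-oxygen double bond and lower its empty orbital. It reasoned that the oxygens of the 1,3-dioxolan-2-yl group would withdraw less, and, mistakenly, that their lone pairs could donate back toward C2, though the saturated acetal carbon in between rules out conjugation with the carbonyl group. It expected the five-membered ring to meet more repulsion than the compact difluoromethyl group. The forecaster concluded that the difluoromethyl member would have the lower barrier, and it guessed a size for the gap.

Energies are given in electronic energy at ωB97M-V/def2-TZVP//B3LYP-D3(BJ)/def2-SVP in the gas phase and a barrier is counted from the separated molecules, unless something else is named. The blind forecast that the difluoromethyl member would have the lower barrier does not hold: the barrier in electronic energy above the separated molecules at ωB97M-V/def2-TZVP//B3LYP-D3(BJ)/def2-SVP in the gas phase for the 1,3-dioxolan-2-yl member, 13.3 kcal/mol, is lower than that for the difluoromethyl member, 14.9 kcal/mol. On the size of the gap, the blind forecast of 2.5 kcal/mol for the gap by which the difluoromethyl member would lie below the other, both barriers taken in electronic energy above the separated molecules at ωB97M-V/def2-TZVP//B3LYP-D3(BJ)/def2-SVP in the gas phase, came out 4.1 kcal/mol too large. Between the two members, the barrier in electronic energy above the separated molecules at ωB97M-V/def2-TZVP//B3LYP-D3(BJ)/def2-SVP in the gas phase of the 1,3-dioxolan-2-yl member lies 1.6 kcal/mol below that of the difluoromethyl member.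

Now look at each transition state, one bond at a time. Bond orders are Wiberg bond orders in the IAO basis, at B3LYP-D3(BJ)/def2-SVP. The group stands on C2. The bond to ask about next is C4-C2, and then C3-O1. How far has each of them come, and how far have the two come on average? The two members are about the same in the mean share of their change in bond order that the two forming bonds have made, the share of its change in bond order that C4-C2 has made and the share of its change in bond order that C3-O1 has made, all at the transition state. Within the 1,3-dioxolan-2-yl member, at the transition state of the 1,3-dioxolan-2-yl member, C4-C2 is further along than C3-O1.

How evenly do the two forming bonds change? The synchronicity at the transition state of the difluoromethyl member, 0.83, is larger than that at the transition state of the 1,3-dioxolan-2-yl member, 0.76. And where on the path does the saddle point sit? The transition state is central in both members.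

Where does the step end once C4-C2 and C3-O1 have closed? The reaction energy in electronic energy between the separate, relaxed molecules of the two sides at ωB97M-V/def2-TZVP//B3LYP-D3(BJ)/def2-SVP in the gas phase for the difluoromethyl member, -17.3 kcal/mol, and that for the 1,3-dioxolan-2-yl member, -17.0 kcal/mol, are about the same.

Last, how does the pair look with the method used for the geometries? The barrier in electronic energy above the separated molecules at B3LYP-D3(BJ)/def2-SVP in the gas phase for the 1,3-dioxolan-2-yl member, 8.4 kcal/mol, is lower than that for the difluoromethyl member, 10.7 kcal/mol.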